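Start with the drawing, class: `Cl[C:7]1=[CH:5][CH:6]=[CH:1]C1.Fc1ccc([CH:2]=[O:3])cc1>>Fc1ccc([C@H:2]2[C@@:7]3(Cl)C[C@H:1]([CH:6]=[CH:5]3)[O:3]2)cc1`. What sits on the reacting atoms? In the five-membered ring, C7 carries the chlorine, while C5, C6 and C1 each carry one hydrogen. C7 and C1 are also the two atoms next to the ring's methylene carbon. On the other partner, C2 is the aldehyde carbon: it carries one hydrogen and a benzene ring with fluorine at the opposite ring position, and O3 is its doubly bonded oxygen. Which bonds must change? C7-C2 forms and C1-O3 forms. C2-O3 drops to a single bond, C7-C5 drops to a single bond, and C6-C1 drops to a single bond, while C5-C6 rises to a double bond. As drawn, from left to right, this step is a hetero-Diels-Alder reaction of a diene with a heterodienophile. The saddle point is exo, and its reacting atoms form a ring of six atoms.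

How high is the barrier at this saddle point? And when you quote it, how far does the number move with the kind of energy and with the level? Unless something else is named, barriers are counted from the separated molecules and given in electronic energy, in the gas phase, at ωB97M-V/def2-TZVP//B3LYP-D3(BJ)/def2-SVP. The calculation gives this saddle point a 22.3 kcal/mol barrier above the separated molecules, in electronic energy at ωB97M-V/def2-TZVP//B3LYP-D3(BJ)/def2-SVP in the gas phase.

What do you get once zero-point energy comes in? You arrive at a 24.1 kcal/mol barrier above the separated molecules, in electronic energy with zero-point energy at ωB97M-V/def2-TZVP//B3LYP-D3(BJ)/def2-SVP in the gas phase. Enthalpy is next, with a 23.3 kcal/mol barrier above the separated molecules, in enthalpy at ωB97M-V/def2-TZVP//B3LYP-D3(BJ)/def2-SVP in the gas phase. Free energy comes after that, and the computed value is a 37.8 kcal/mol barrier above the separated molecules, in free energy (harmonic, 1 atm) at ωB97M-V/def2-TZVP//B3LYP-D3(BJ)/def2-SVP in the gas phase. And the low modes? Treated after Grimme, they give a 38.5 kcal/mol barrier above the separated molecules, in free energy (low modes after Grimme, 1 atm) at ωB97M-V/def2-TZVP//B3LYP-D3(BJ)/def2-SVP in the gas phase. The standard state of a free energy for dissolved molecules is the fixed concentration of each species to which that free energy refers. Taking that standard state, the harmonic treatment brings a 35.9 kcal/mol barrier above the separated molecules, in free energy (harmonic, 1 M) at ωB97M-V/def2-TZVP//B3LYP-D3(BJ)/def2-SVP in the gas phase. Its partner with the Grimme treatment is a 36.6 kcal/mol barrier above the separated molecules, in free energy (low modes after Grimme, 1 M) at ωB97M-V/def2-TZVP//B3LYP-D3(BJ)/def2-SVP in the gas phase.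

Now keep the geometries and swap the level. What do you find? In the calculation, the barrier in electronic energy above the separated molecules in the gas phase, always with the saddle point and the minima on both sides as optimised at B3LYP-D3(BJ)/def2-SVP, comes to 18.1 kcal/mol at B3LYP-D3(BJ)/def2-SVP, 17.9 kcal/mol at B3LYP-D3(BJ)/6-31G(d), 22.8 kcal/mol at B3LYP-D3(BJ)/def2-TZVP, 18.9 kcal/mol at PBE0-D3(BJ)/def2-TZVP and 22.3 kcal/mol at ωB97M-V/def2-TZVP. How does each level stand against the level of the geometries? With B3LYP-D3(BJ)/def2-SVP as the reference, B3LYP-D3(BJ)/6-31G(d)//B3LYP-D3(BJ)/def2-SVP moves the barrier, counted from the separated molecules, by no more than 0.2 kcal/mol, in electronic energy in the gas phase: the two values count as about the same. Next, with B3LYP-D3(BJ)/def2-SVP as the reference, B3LYP-D3(BJ)/def2-TZVP//B3LYP-D3(BJ)/def2-SVP gives a barrier, counted from the separated molecules, that is 4.7 kcal/mol higher, in electronic energy in the gas phase. Then, with B3LYP-D3(BJ)/def2-SVP as the reference, PBE0-D3(BJ)/def2-TZVP//B3LYP-D3(BJ)/def2-SVP moves the barrier, counted from the separated molecules, by no more than 0.8 kcal/mol, in electronic energy in the gas phase: the two values count as about the same.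

Where does the step lead? The path has a reaction energy that comes to 3.0 kcal/mol between the minima at the two ends of the path, in electronic energy at B3LYP-D3(BJ)/def2-SVP in the gas phase. The step has a reaction energy that comes to -2.8 kcal/mol between the minima at the two ends of the path, in electronic energy at ωB97M-V/def2-TZVP//B3LYP-D3(BJ)/def2-SVP in the gas phase.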